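In `CCC(=O)/[CH:8]=[CH:9]/[O:2][CH2:6]/[CH:5]=[CH:3]/C` one oxygen, O2, links two carbon chains. On one side O2 is bonded to C9, and C9 is double-bonded to C8, which carries a propanoyl group. On the other side O2 is bonded to the methylene carbon C6, and C6 is joined to C5, which is double-bonded to C3. C3 carries a methyl group. Apart from hydrogen, these two groups are the only ones on the six atoms C8, C9, O2, C6, C5 and C3, and they stand on the two ends of that chain.

Which bonds change? C8-C3 forms and O2-C6 breaks. C9-O2 rises to a double bond and C6-C5 rises to a double bond, while C8-C9 drops to a single bond and C5-C3 drops to a single bond.

Where do the two paths part? The list of changing bonds is the same on both. On both, the reacting atoms form a ring of six atoms at the transition state, and on both the propanoyl carbonyl group is s-cis to the reacting C8-C9 double bond. The paths go by the shape of that ring: the chair path leads to `[CH2:6]=[CH:5][C@H:3](C)[C@H:8]([CH:9]=[O:2])C(=O)CC` and the boat path leads to `[CH2:6]=[CH:5][C@H:3](C)[C@@H:8]([CH:9]=[O:2])C(=O)CC`. These two products differ in the configuration at C8 and agree at C3.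

Which shape should have the lower barrier? The forecaster reasoned that a six-membered ring of this kind would prefer the chair because the chair would stagger the bonds along the ring. It reasoned that the methyl group and the acyl group would sit pseudoequatorial in the chair and avoid each other. The boat should eclipse parts of the ring and force the two ends to stand over each other. The forecaster expected that the chair path would have the lower barrier. It reasoned that the acyl group would narrow the gap, and that the methyl group and the ordinary torsional preference would keep the chair clearly lower.

For the energies, barriers are counted from the reactant at its lowest located minimum; unless something else is named they are given in electronic energy, in the gas phase, at ωB97M-V/def2-TZVP//B3LYP-D3(BJ)/def2-SVP. The blind forecast that the chair path would have the lower barrier holds: the barrier in electronic energy above the reactant at its lowest located minimum at ωB97M-V/def2-TZVP//B3LYP-D3(BJ)/def2-SVP in the gas phase on the chair path, 32.7 kcal/mol, is lower than that on the boat path, 37.1 kcal/mol. As to the size of the gap, the blind forecast of 3.0 kcal/mol for the gap by which the chair path would lie below the other, both barriers taken in electronic energy above the reactant at its lowest located minimum at ωB97M-V/def2-TZVP//B3LYP-D3(BJ)/def2-SVP in the gas phase, came out 1.4 kcal/mol too small, which counts as a hit. The chair path is favoured over the boat path, of the paths computed, and the barrier in electronic energy above the reactant at its lowest located minimum at ωB97M-V/def2-TZVP//B3LYP-D3(BJ)/def2-SVP in the gas phase of the chair path lies 4.4 kcal/mol below that of the boat path.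

Do the products settle anything between the paths? As for the two sides of each reaction, the reaction energy in electronic energy between the separate, relaxed molecules of the two sides at ωB97M-V/def2-TZVP//B3LYP-D3(BJ)/def2-SVP in the gas phase on the boat path, -11.0 kcal/mol, and that on the chair path, -10.8 kcal/mol, are about the same.

What do the saddle points look like? For these structures, by bond order is meant the Wiberg bond order in the IAO basis, by charge the IAO charge, at B3LYP-D3(BJ)/def2-SVP. The transition state is central in both paths. The chair path comes to lengths of 2.41 Å for C8-C3 and 2.00 Å for O2-C6 at the chair transition state. At the chair transition state, C8-C3 is less advanced than O2-C6. The boat path comes to lengths of 2.47 Å for C8-C3 and 2.05 Å for O2-C6 at the boat transition state. At the boat transition state, O2-C6 is further along than C8-C3. Set side by side, O2-C6 at the boat transition state, 2.05 Å, is longer than that bond at the chair transition state, 2.00 Å, and C8-C3 at the boat transition state, 2.47 Å, is longer than that bond at the chair transition state, 2.41 Å.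

What of the charges? Among the ring atoms, the two paths are about the same in the charge on O2, the charge on C6 and the charge on C3, all at the transition state. The chair path shows C8 with a charge of -0.25 e at the chair transition state, and the boat path shows C8 with a charge of -0.27 e at the boat transition state.

Does the C8-C3 distance at the transition state go along with the barrier here?

In this pair the lower barrier in electronic energy above the reactant at its lowest located minimum at ωB97M-V/def2-TZVP//B3LYP-D3(BJ)/def2-SVP in the gas phase goes with the shorter C8-C3 distance at the transition state.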